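`CC(=O)O[C:1]1=[C:3](C)[CH2:8][O:6][C:5](=O)[CH2:9]1>>CC(=O)O[C:1]([C:3](C)=[CH2:8])=[CH2:9].O=[C:5]=[O:6]`

`C[C:3]1=[C:1](C=O)[CH2:9][C:5](=O)[O:6][CH2:8]1>>C[C:3]([C:1](C=O)=[CH2:9])=[CH2:8].O=[C:5]=[O:6]`

The pair shown is made of two reactions of a single class: each time, from left to right as drawn, a retro-hetero-Diels-Alder loss of carbon dioxide from a 3,6-dihydro-2-pyranone to a diene.

One swap separates the two: the acetoxy member has an acetoxy group on C1, the formyl member a formyl group there. Left-hand side, in each member: one molecule, a six-membered ring. Going round it from C1: C3, C8, O6, C5, C9, and back to C1; the ring double bond joins C1 and C3, and C5 carries the carbonyl oxygen. Right-hand side, in each member: two molecules, an open-chain diene and carbon dioxide. The diene has C9, C1, C3 and C8 in a row; the carbon dioxide is C5 with O6 and the carbonyl oxygen.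

The bond changes are the same in both members. C9-C5 breaks and C8-O6 breaks. C9-C1 rises to a double bond, C3-C8 rises to a double bond, O6-C5 rises to a double bond, and C1-C3 drops to a single bond.

The swapped group stands directly on C1, an atom whose bonds change, on both sides: on the left on a ring carbon between C9 and C3, on the right on an inner carbon of the diene, again between C9 and C3. The acetoxy group is joined to C1 through its oxygen, the formyl group through its carbonyl carbon.

A reaction energy is, for both members, the difference between the separate, relaxed molecules of the two sides, left-hand side subtracted from right-hand side; only the level changes; the reaction energies stay electronic and in the gas phase; structures are not part of the comparison: reactants and products are those optimised at B3LYP-D3(BJ)/def2-SVP for both levels; lower means further towards the negative; at 1.0 kcal/mol or less apart, two reaction energies are too close to call.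

Taken at B3LYP-D3(BJ)/def2-SVP, the reaction energy is 4.3 kcal/mol in the acetoxy member's case and 4.7 kcal/mol in the formyl member's; neither is named as the lower, since 0.4 kcal/mol is too close to call.

For the reaction energy at B3LYP-D3(BJ)/def2-TZVP the calculation returns -2.4 kcal/mol for the acetoxy member and -1.3 kcal/mol for the formyl member: the acetoxy member is lower in reaction energy by 1.1 kcal/mol.

The formyl member's reaction energy less the acetoxy member's equals the energy of an exchange on paper, in which the formyl member's reaction runs forwards and the acetoxy member's backwards.

From B3LYP-D3(BJ)/def2-SVP to B3LYP-D3(BJ)/def2-TZVP, -6.7 kcal/mol is the shift of the acetoxy member's reaction energy and -6.0 kcal/mol that of the formyl member's; the difference between the two changes by 0.7 kcal/mol, from +0.4 kcal/mol to +1.1 kcal/mol.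

The count for this class covers 387 pairs built from 306 reactions: by size, reaction energies shift by 6.6 kcal/mol in the median and differences change by 0.3 kcal/mol; eight in ten differences change by no more than 0.8 kcal/mol; ranking is possible at B3LYP-D3(BJ)/def2-SVP for 285 pairs: at B3LYP-D3(BJ)/def2-TZVP the ranking comes out the same in 259, opposite in none, too close to call in 26; the pairs counted for the class include this pair.

If a pair is a new one of this class, the difference at B3LYP-D3(BJ)/def2-SVP is kept as the estimate at B3LYP-D3(BJ)/def2-TZVP, with 0.8 kcal/mol either way covering eight cases out of ten; the ranking is kept in 259 of 285 ranked pairs; single reaction energies are shifted at least twice as much, 6.6 kcal/mol against 0.3 kcal/mol in the median; the counts compare one setting with the other and give no verdict on either level.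

In this pair the difference changes by 0.7 kcal/mol, within the rule's 0.8 kcal/mol; and a ranking is possible at B3LYP-D3(BJ)/def2-TZVP (the acetoxy member lower) but not at B3LYP-D3(BJ)/def2-SVP.

How often such an estimate holds was counted on some computed cases of the class; for further cases it may hold less often.

On the same geometries ωB97M-V/def2-TZVP gives reaction energies of +2.9 kcal/mol for the acetoxy member and +3.8 kcal/mol for the formyl member. Whether each step is uphill or downhill therefore depends on the level.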